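Look at the groups on the reacting atoms in this drawing: `CC(C)(C)[C:9]1=[CH:3][C:7](=O)[C:8](=[O:5])[N:1]1C>>CC(C)(C)/[C:9](=[N:1]\C)[CH:3]=[C:7]=O.[C-:8]#[O+:5]`. What does N1 carry? A methyl group, and its ring neighbour C9 carries a tert-butyl group. C3 has one hydrogen, C7 has a carbonyl oxygen, and C8 has O5 as its carbonyl oxygen. The step drawn here, read from left to right, is a loss of carbon monoxide from a pyrrole-2,3-dione to an imidoylketene.

What is the molecule on the left? It is one five-membered ring of N1, C8, C7, C3 and C9, with a double bond between C9 and C3 and carbonyl groups on the adjacent carbons C7 and C8. And on the right? You find two separate molecules: an open chain holding N1, C9, C3 and C7, and carbon monoxide, made of C8 and O5.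

Which bonds are gone? N1-C8 breaks and C8-C7 breaks, and C8 keeps O5 as its sole partner. Which bonds are new? Every bond on the right joins two atoms that are already bonded on the left, so what you must look for is a new bond order. N1-C9 rises to a double bond. C3-C9 drops to a single bond. C7-C3 rises to a double bond, and C7 stands between two double bonds, one to C3 and one to its oxygen. C8-O5 rises to a triple bond.

The energies are electronic, in the gas phase; only the level of the energy changes: the geometries are those of B3LYP-D3(BJ)/def2-SVP; each reaction energy is taken between the separate, relaxed molecules of the two sides. The reaction energy of this step is 40.8 kcal/mol at B3LYP/def2-SVP, 44.9 kcal/mol at B3LYP-D3(BJ)/def2-SVP; the shift is +4.1 kcal/mol. Within the class, over 226 counted steps, shifts run from +3.4 kcal/mol to +4.2 kcal/mol in eight cases of ten, with a median of +3.9 kcal/mol; among those counted, this step lies inside that span. As to a further step of the class, the reaction energy at B3LYP-D3(BJ)/def2-SVP is estimated as the one at B3LYP/def2-SVP plus 3.9 kcal/mol, allowing 0.5 kcal/mol, as far as that span reaches from the median; the margin tells how well the one level can stand in for the other in this class, not how accurate either is. This step by the rule: 40.8 kcal/mol plus 3.9 kcal/mol comes to 44.7 kcal/mol; the value computed at B3LYP-D3(BJ)/def2-SVP is 44.9 kcal/mol, 0.2 kcal/mol away, inside the margin. On the same geometries the more reliable ωB97M-V/def2-TZVP gives this step a reaction energy of +35.2 kcal/mol.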